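`C[C:6](C[NH:8][CH:1]=O)=[CH2:7]`

A: Start with the ring in which the bonds change: C1, C7, C6 and N8, four atoms at the saddle point. The reactant is `C=C(C)CNC=O`, with labels `C[C:6](C[NH:8][CH:1]=O)=[CH2:7]`.

B: Read the connections out for me.

A: N8 carries the formyl carbon C1. On its other side N8 is tied through a methylene group to C6, and C6 bears a methyl group and the double bond to the terminal methylene C7.

B: And the product?

A: `C[C@:6]1([CH2:7][CH:1]=O)C[NH:8]1`. The formyl group has left nitrogen and now sits on C7. N8-C1 breaks, C1-C7 forms, N8-C6 forms, and C6-C7 drops to a single bond. N8, C6 and the methylene group between them make up a three-membered ring in the drawn product, and C6 becomes a stereocentre.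

B: All in the same step, then. At which level were the structures found?

A: The saddle point and the minima on both sides were optimised at B3LYP-D3(BJ)/def2-SVP, in the gas phase. Every other level is a single point on those geometries.

B: So my questions are these. How high is the barrier? What does each of the other levels do to it? Give me the convention before any energy.

A: As a convention, what follows is electronic energy at B3LYP-D3(BJ)/def2-SVP in the gas phase wherever nothing else is named, with each barrier counted from the minimum at the reactant end of the path.

B: Shifts before barriers, please, and begin with the level nearest in name to the geometry's own.

A: That is the same level taken with its dispersion term removed: set against B3LYP-D3(BJ)/def2-SVP, B3LYP/def2-SVP//B3LYP-D3(BJ)/def2-SVP moves the barrier, counted from the minimum at the reactant end of the path, by 0.5 kcal/mol, which counts as about the same, both in electronic energy in the gas phase.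

B: Next the two levels with the triple-zeta basis set.

A: For one of them, set against B3LYP-D3(BJ)/def2-SVP, M06-2X/def2-TZVP//B3LYP-D3(BJ)/def2-SVP moves the barrier, counted from the minimum at the reactant end of the path, by 0.5 kcal/mol, which counts as about the same, both in electronic energy in the gas phase.

B: And the other?

A: There, set against B3LYP-D3(BJ)/def2-SVP, ωB97M-V/def2-TZVP//B3LYP-D3(BJ)/def2-SVP lowers the barrier, counted from the minimum at the reactant end of the path, by 1.3 kcal/mol, both in electronic energy in the gas phase.

B: Now the barriers themselves, in the same order of levels.

A: For this formyl shift with ring closure, the barrier in electronic energy above the minimum at the reactant end of the path in the gas phase, always with the saddle point and the minima on both sides as optimised at B3LYP-D3(BJ)/def2-SVP, comes to 71.2 kcal/mol at B3LYP-D3(BJ)/def2-SVP, 71.7 kcal/mol at B3LYP/def2-SVP, 70.7 kcal/mol at M06-2X/def2-TZVP and 69.9 kcal/mol at ωB97M-V/def2-TZVP.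

B: What about the energy between the two minima? Start with the geometry's own level.

A: The computed value is a reaction energy of 26.4 kcal/mol in electronic energy between the minima at the two ends of the path at B3LYP-D3(BJ)/def2-SVP in the gas phase.

B: With the dispersion term removed?

A: Then the calculation gives a reaction energy of 26.8 kcal/mol in electronic energy between the minima at the two ends of the path at B3LYP/def2-SVP//B3LYP-D3(BJ)/def2-SVP in the gas phase.

B: And the remaining two levels?

A: One yields a reaction energy of 21.0 kcal/mol in electronic energy between the minima at the two ends of the path at M06-2X/def2-TZVP//B3LYP-D3(BJ)/def2-SVP in the gas phase.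

B: The other?

A: It comes out as a reaction energy of 21.9 kcal/mol in electronic energy between the minima at the two ends of the path at ωB97M-V/def2-TZVP//B3LYP-D3(BJ)/def2-SVP in the gas phase.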